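Two new bonds have to be made in `CC(C)(C)/[C:8](C)=[S+:3]/[O-:7].FC(F)(F)[C:6]#[CH:9]>>CC(C)(C)[C@@:8]1(C)[S:3][O:7][CH:9]=[C:6]1C(F)(F)F`: C8-C6 forms between a carbon atom of each molecule, and O7-C9 forms between the oxygen atom of one molecule and the terminal alkyne carbon of the other. In the same step, C8-S3 drops to a single bond and C6-C9 goes from a triple to a double bond. The first molecule, `CC(C)(C)/[C:8](C)=[S+:3]/[O-:7]`, is a chain of three heavy atoms, C8, S3 and O7. C8 is doubly bonded to S3, S3 is singly bonded to O7, and the structure is drawn with a formal positive charge on S3 and a formal negative charge on O7. C8 carries two groups, a methyl group and a tert-butyl group. Across the double bond, the tert-butyl group stands trans to O7 and the methyl group stands cis to it. The second molecule, `FC(F)(F)[C:6]#[CH:9]`, is a terminal alkyne. C9 carries a hydrogen atom, and C6 carries a trifluoromethyl group. At the transition state, the reacting atoms form a ring of five atoms. The product, `CC(C)(C)[C@@:8]1(C)[S:3][O:7][CH:9]=[C:6]1C(F)(F)F`, is a neutral five-membered ring, drawn without formal charges, and its ring runs C8, S3, O7, C9, C6 and back to C8. Sulfur and oxygen are neighbours in this ring. C8 is now a saturated stereocentre, drawn as a single configuration, and it keeps both the methyl group and the tert-butyl group while bonded to S3 and C6. C9 keeps its hydrogen atom and lies between O7 and C6. C6 keeps the trifluoromethyl group, which therefore stands on the ring carbon next to C8, and the one carbon-carbon double bond of the ring lies between C6 and C9.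
This reaction's class has a card, which rests on 33 reactions of our own computing; each is, as drawn, a 1,3-dipolar cycloaddition of a sulfine (a thiocarbonyl oxide) to an alkyne, and has a path that joins its two ends; all of them are computed here along the path that bonds the substituted carbon of the alkyne to the carbon end of the dipole, and vary in the group trans to the oxygen on the thiocarbonyl S-oxide's methyl-bearing carbon and in the group on the triple bond. The level is ωB97M-V/def2-TZVP//B3LYP-D3(BJ)/def2-SVP in the gas phase, the energies are electronic, and a barrier counts from the separated molecules. Eight of ten barriers of the card lie between 17.0 kcal/mol and 23.7 kcal/mol; the median is 19.5 kcal/mol. Tried on its own members, each left out in turn, the median of the others misses the calculated barrier by 1.9 kcal/mol on the mean; 64% of these estimates lie within two kcal/mol. For this reaction the estimate, the median of the other members, is 19.5 kcal/mol. Computed for this reaction itself, the barrier is 19.9 kcal/mol. That lies inside the span of the card's middle eight tenths. At 0.4 kcal/mol too low, the estimate's miss is smaller than the card's mean error of 1.9 kcal/mol. At the saddle point, C8-C6 measures 2.32 Å to 2.54 Å in eight of ten of the card's reactions, 2.41 Å by the card's estimate and 2.55 Å in the calculation; O7-C9 measures 1.90 Å to 2.04 Å in eight of ten of the card's reactions, 1.98 Å by the card's estimate and 1.90 Å in the calculation. As judged by how far its bonds have changed, the saddle point is early.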